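The question: in `[BH3-:7][NH3+:8].N#Cc1cccc([C:4](C(F)(F)F)=[O:6])c1>>[BH2:7][NH2:8].N#Cc1cccc([C@@H:4](C(F)(F)F)[OH:6])c1`, which bonds change between which named atoms, and what margin belongs on the computed barrier of a further step of this class?

The step drawn here, read from left to right, is a transfer of two hydrogens from an amine borane to a carbonyl group.

C4, the carbonyl carbon of `N#Cc1cccc([C:4](=[O:6])C(F)(F)F)c1`, carries a trifluoromethyl group and a benzene ring and is drawn double to O6. That ring bears a cyano group meta to C4. O6 carries no hydrogen, and neither does C4. In the amine borane `[BH3-:7][NH3+:8]`, B7 and N8 are joined to each other. Each of the two carries three hydrogens, H7 among those on B7 and H8 among those on N8, and the drawing puts a formal negative charge on B7 and a formal positive charge on N8.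

H7 passes from B7 to C4: B7-H7 breaks and H7-C4 forms. H8 passes from N8 to O6: H8-N8 breaks and H8-O6 forms. C4-O6 drops to a single bond. In the alcohol `N#Cc1cccc([C@H:4]([OH:6])C(F)(F)F)c1`, C4 holds the former H7, O6, the trifluoromethyl group and the ring, four different substituents, and it is drawn with one configuration. O6 bears the former H8 as a hydroxyl group. In `[BH2:7][NH2:8]`, B7 and N8 each hold two hydrogens, and neither atom is drawn with a formal charge.

Barriers are heights above the separated molecules; every barrier here is an electronic energy at B3LYP-D3(BJ)/def2-SVP; the structures are the gas-phase ones throughout, and a solvent model is laid on them in single-point calculations. The barrier of this step is 2.9 kcal/mol in a conductor-like polarizable continuum model of acetonitrile, 4.5 kcal/mol in the SMD (solvation model based on density) continuum model of acetonitrile: the change of model shifts the barrier by +1.6 kcal/mol. Looking at all 292 counted steps of this class, the shift of the barrier has +1.4 kcal/mol as its median and +1.1 kcal/mol to +1.6 kcal/mol as the span of eight in ten; this step, itself counted, lies at the upper edge of that span. With a further step of the class in view, the barrier in the conductor-like model of acetonitrile plus 1.4 kcal/mol serves as the estimate of the one in the SMD model of acetonitrile; the margin on that is 0.3 kcal/mol, the span's greatest distance from the median; the margin speaks of the shift alone and leaves open whether either model is right. With this step's own numbers the rule reads 2.9 kcal/mol plus 1.4 kcal/mol, or 4.3 kcal/mol; in the SMD model of acetonitrile the calculation finds 4.5 kcal/mol, so that 0.2 kcal/mol lies between the two, inside the margin; the barrier in the conductor-like model of acetonitrile, left as it is, lies 1.6 kcal/mol from the value computed in the SMD model of acetonitrile.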